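`C1c2c(ccc(S(=O)(=O)C)c2)[C@H:8]([C:5]([NH:1]c2ccc(cc2)C(C(F)(F)F)(C(F)(F)F)O)=O)[N:6]([C:3]([CH3:7])=[O:2])[CH2:4]1`

On both sides of this step the connections are identical: a benzene ring carrying a methylsulfonyl group, a second ring fused to it that contains C4, N6 and C8, an acetyl group on N6, and on C8 a carboxamide whose nitrogen leads to another benzene ring, which holds at its para position a carbinol carbon with trifluoromethyl groups. The molecule is `C1c2c(ccc(S(=O)(=O)C)c2)[C@H:8]([C:5]([NH:1]c2ccc(cc2)C(C(F)(F)F)(C(F)(F)F)O)=O)[N:6]([C:3]([CH3:7])=[O:2])[CH2:4]1`. The step is a turn around the carbon-nitrogen bond in a tertiary amide. The moving part is C3-N6, which joins the acetyl carbon to the ring nitrogen; C3 carries O2 and the methyl carbon C7, while N6 has C4 and C8 as its ring neighbours. C8 also holds C5, the carboxamide carbon, and the nitrogen attached to C5 bears H1. The structures and energies rest on OrbMol v2, a neural network potential. The drawing leaves several matters open. Which ring neighbour of N6 lies on the side of O2 at each end of the turn? How far does C3-N6 stretch at the top, and does N6 keep its three bonds in one plane there? Does H1 stay near O2 throughout? Does the carboxamide arm on C8 stay still while the acetyl group turns? What does the passage cost in energy? The side of O2 is held by C8 at the outset and by C4 at the finish. The torsion angle O2-C3-N6-C4 goes from about 180° through 73° at the top to about 5°. The dihedral angle O2-C3-N6-C8 is about -10° at the outset, -74° at the top and about 175° at the finish. At the top C8 and C4 straddle the carbonyl plane and lean toward O2. Along the moving part itself, the readings run as follows. C3-N6 measures 1.43 Å at the top, against 1.36 Å at the outset and 1.38 Å at the finish. The angle sum at N6 reads about 350° at the top, against 360° at the outset and 359° at the finish. Within the acetyl group, the neighbouring bonds can be read in turn. C3-O2 measures 1.21 Å at the top, against 1.23 Å at the outset and 1.22 Å at the finish. At the outset C3-C7 is 1.51 Å, at the top 1.50 Å, at the finish 1.51 Å. Farther out, the carboxamide arm comes into the picture. At the top H1···O2 reads 1.9 Å; it is 1.9 Å at the outset and 3.4 Å at the finish. The potential approximates ωB97M-V/def2-TZVPD. The group joined through C8-C5 turns as well. The scale is gas-phase electronic energy, from the starting minimum. The passage carries a barrier of 21.1 kcal/mol. The path began from one initial conformer. The step ends 4.3 kcal/mol above its start. The same profile holds 16.8 kcal/mol for the reverse step. Only one of the two ways over the top was calculated.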